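How high is the barrier when a hydrogen passes from a metal to a bound alkene carbon? The step is drawn here: `[RhH2+:7]<-1<-2(<-[P:5](C(C)C)(C(C)C)CC[P:3]1(C(C)C)C(C)C)(<-[CH2:8]=[CH:2]2[C@@H](C1C(CC2(OC=1[OH:4])CCCCCC2)=O)c1ccccc1)<-[OH:1]C>>[RhH+:7]<-1(<-[OH:1]C)(<-[P:5](C(C)C)(CC[P:3]1(C(C)C)C(C)C)C(C)C)[C@@H:2]([C@H](c1ccccc1)C1=C(OC2(CCCCCC2)CC1=O)[OH:4])[CH3:8]`. The step is a hydride shift from a cationic rhodium dihydride to the end carbon of a bound alkene. In the starting complex Rh7 bears bis(diisopropylphosphino)ethane and methanol. The origin of energies and geometries is a neural network potential named OrbMol v2. Besides H7, a second hydrogen sits on Rh7 and stays there through the step. The alkene is C2-C8, with C8 a terminal methylene carbon and C2 carrying a further carbon. That carbon bears a phenyl group and an oxygen-containing ring, in which a ketone and an enol hydroxyl group with O4 flank the carbon attached to it. The same ring holds a spiro carbon shared with a saturated carbocycle. On the product side C2 is bonded to Rh7 as an alkyl carbon, and C8 ends as a methyl group.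

The drawing leaves several matters open. Must the alkene turn before H7 can move? How far has H7 travelled at the saddle point, and does C8 keep its hold on Rh7? Does anything remain between the metal and the new methyl group? Does the methanol stay within reach of O4? How many ligand arrangements enter the calculation?

At the start the alkene is already lined up with the bond from Rh7 to H7. C8-H7 forms while Rh7-H7 and Rh7-C8 turn into an agostic contact. Rh7-H7 goes from 1.58 Å through 1.62 Å at the top of the barrier to 1.84 Å. Rh7-C8 is 2.28 Å in the starting form, 2.24 Å at the top of the barrier and 2.32 Å in the final form. In the starting form C2-C8 is 1.37 Å, at the top of the barrier 1.42 Å, in the final form 1.49 Å. Rh7-C2 is 2.16 Å at the top of the barrier and 2.07 Å in the final form. Rh7-P5 is 2.39 Å in the starting form, 2.33 Å at the top of the barrier and 2.24 Å in the final form. At the top of the barrier Rh7-P3 reads 2.33 Å; it is 2.27 Å in the starting form and 2.37 Å in the final form. No length is given for C8-H7 at the transition state, where the method is less sure. C8-H7 is 1.19 Å in the final form. At the end H7 and C8 are held by Rh7 in an agostic contact that is not drawn. H1···O4 is 2.0 Å at all three points. One arrangement of the ligands was computed.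

The energies come last. OrbMol v2 aims to copy ωB97M-V/def2-TZVPD, and a small network taught at that level on similar steps corrected its electronic energies. The complex is a singly charged cation, computed without a counterion. The zero is the starting form, with gas-phase electronic energy. The step requires a climb of 4.7 kcal/mol to the saddle point. The barrier belongs to a single initial conformer. The end minus the start is -0.3 kcal/mol, too little to call one the lower. Zero-point energy is not part of the electronic energies, while a hydrogen moves in this step. Only this step of the cycle was computed.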